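`C[C:4](C)([CH2:9]C1CC1)[N+:5](C)(C)[O-:7]`

Which bonds change in the step below, between which named atoms, and what sits at its reacting atoms? C4 carries two methyl groups and is bonded to N5, which bears two methyl groups of its own and O7, while the neighbouring C9 carries a cyclopropyl group and H9: `C[C:4](C)([CH2:9]C1CC1)[N+:5](C)(C)[O-:7]>>C[C:4](C)=[CH:9]C1CC1.C[N:5](C)[OH:7]`. The step drawn here, read from left to right, is a Cope elimination.

The reactant `C[C:4](C)([CH2:9]C1CC1)[N+:5](C)(C)[O-:7]` is an amine oxide, with a formal positive charge on N5 and a formal negative charge on O7. The product side holds two neutral molecules. One is the alkene `C[C:4](C)=[CH:9]C1CC1`, built from C4, C9 and their carbon groups. The other is the hydroxylamine `C[N:5](C)[OH:7]`, built from N5, its methyl groups and O7. H9 passes from C9 to O7: H9-C9 breaks and H9-O7 forms. C4-N5 breaks as well, and this parts the two molecules. C9-C4 rises to a double bond. C9, a methylene carbon in the reactant, bears one hydrogen in the alkene, and O7 is a hydroxyl oxygen in the hydroxylamine.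

The comparison is of electronic energies in the gas phase; each reaction energy is taken between the separate, relaxed molecules of the two sides; the geometries come from B3LYP-D3(BJ)/def2-SVP and stay the same at both levels. This step's reaction energy reads -9.8 kcal/mol at B3LYP/def2-SVP and 1.0 kcal/mol at B3LYP-D3(BJ)/def2-SVP; that is a shift of +10.8 kcal/mol; the two levels give the reaction energy opposite signs. In this class, with 81 steps counted, the median shift is +8.3 kcal/mol and eight of ten fall between +6.8 kcal/mol and +10.5 kcal/mol; this step is among those counted and lies over that span. Given a further step of the class, the estimate of the reaction energy at B3LYP-D3(BJ)/def2-SVP is the value at B3LYP/def2-SVP plus 8.3 kcal/mol, with a margin of 2.2 kcal/mol, as far as that span reaches from the median; the margin is on the shift between the two levels alone, not on how accurate either level is. On this step: -9.8 kcal/mol plus 8.3 kcal/mol gives -1.5 kcal/mol, where B3LYP-D3(BJ)/def2-SVP gives 1.0 kcal/mol, 2.5 kcal/mol away, outside the margin; the rule aside, 10.8 kcal/mol separates the value at B3LYP/def2-SVP from the value at B3LYP-D3(BJ)/def2-SVP.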